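The bonds that have to be made and broken are read from the drawing: `C[C@@:5]12[CH:4]=[CH:2][C@@H:9]([CH2:10][CH2:6]1)[C:3](C)=[C:7]2C#N>>C[c:5]1[cH:4][cH:2][cH:9][c:3](C)[c:7]1C#N.[CH2:10]=[CH2:6]`. As drawn, from left to right, this step is a retro-Diels-Alder loss of an alkene from a bicyclooctadiene to an arene. C5-C6 and C9-C10 are the two bonds that break, and no bond forms between atoms that are unbonded in the reactant. One molecule stands on the left and two on the right. The reactant is a bicyclic molecule of eight ring carbons, in which three bridges of two carbons each span two bridgehead carbons. C5 and C9 are these bridgeheads: C5 carries a methyl group and C9 a hydrogen. C5 is bonded to C4, C6 and C7, and C9 to C2, C3 and C10. C4 and C2 share one double bond and carry a hydrogen each. C3 and C7 share the other, with a methyl group on C3 and a cyano group on C7. C6 and C10 form the saturated bridge, with two hydrogens on each carbon. C10-C6 rises to a double bond, and this pair of carbons makes up the ethene, `C=C`. The arene, `C[c:5]1[cH:4][cH:2][cH:9][c:3](C)[c:7]1C#N`, has a benzene ring made of C5, C4, C2, C9, C3 and C7. In that ring the cyano-bearing C7 stands between the methyl-bearing C5 and C3. The geometries come from B3LYP-D3(BJ)/def2-SVP and stay the same at both levels; a reaction energy is the difference between the separate, relaxed molecules of the two sides; electronic energies in the gas phase are used throughout. This step's reaction energy is 0.6 kcal/mol at B3LYP-D3(BJ)/def2-SVP and 4.2 kcal/mol at ωB97M-V/def2-TZVP; that is a shift of +3.6 kcal/mol. Over 174 counted steps of this class, the median shift is +3.6 kcal/mol, with eight of ten between +2.5 kcal/mol and +5.3 kcal/mol; this step is among those counted and lies inside that span. With a further step of this class in hand, the reaction energy at ωB97M-V/def2-TZVP is estimated as the one at B3LYP-D3(BJ)/def2-SVP plus 3.6 kcal/mol, with a margin of 1.7 kcal/mol, as far as that span reaches from the median; such a margin covers the move from one level to the other and says nothing of the error left at the second. Worked on this step, 0.6 kcal/mol plus 3.6 kcal/mol makes 4.2 kcal/mol: the value at ωB97M-V/def2-TZVP, to the tenth; without the median shift the two values lie 3.6 kcal/mol apart.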